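In `C[N:4]=[N+:1]=[N-:2].C/[CH:9]=[CH:7]/C1CCCC1>>C[N:4]1[N:1]=[N:2][C@H:9](C)[C@H:7]1C1CCCC1`, two bonds have to be made, N4-C7 and N2-C9. Does any bond have to break? As drawn, none does: every pair of atoms bonded on the left stays bonded on the right. Instead, C7-C9 drops to a single bond, and N4-N1 drops to a single bond. The step drawn here, read from left to right, is a 1,3-dipolar cycloaddition of an azide to an alkene.

Read the partners with me. N4 carries a methyl group, N1 carries the formal positive charge, and N2 at the end of the chain carries the formal negative charge. In the other molecule, C9 bears a methyl group and C7 bears the cyclopentyl ring. Join N4 to C7 and N2 to C9, and you have closed a five-membered ring in the product, with the atoms N4, N1, N2, C9 and C7. At the saddle point, too, the reacting atoms form a ring of five atoms.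

Where does that geometry come from? The saddle point and the minima on both sides were optimised at B3LYP-D3(BJ)/def2-SVP. Every other level you meet in this case is a single point on those geometries. How high is this saddle point, then, and how far apart are the numbers from level to level? For the energies, here the level is B3LYP-D3(BJ)/def2-SVP in the gas phase, energies are told in electronic energy and a barrier is measured from the separated molecules, save where something else is named.

Take the shifts one at a time. Which level do you take up first? The one that shares its basis set with the geometry's own level. From B3LYP-D3(BJ)/def2-SVP to ωB97X-D/def2-SVP//B3LYP-D3(BJ)/def2-SVP the barrier, counted from the separated molecules, rises by 4.0 kcal/mol; both barriers are in electronic energy in the gas phase. And with that same functional on the other basis set? From B3LYP-D3(BJ)/def2-SVP to ωB97X-D/def2-TZVP//B3LYP-D3(BJ)/def2-SVP the barrier, counted from the separated molecules, rises by 8.3 kcal/mol; both barriers are in electronic energy in the gas phase. One level remains, with another functional on that basis set. From B3LYP-D3(BJ)/def2-SVP to M06-2X/def2-TZVP//B3LYP-D3(BJ)/def2-SVP the barrier, counted from the separated molecules, rises by 8.7 kcal/mol; both barriers are in electronic energy in the gas phase.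

Now, where do the barriers themselves stand? Keep the same order of levels in your notes. For this saddle point the calculation gives a barrier of 14.0 kcal/mol above the separated molecules, in electronic energy at B3LYP-D3(BJ)/def2-SVP in the gas phase. Next in your list stands a barrier of 18.0 kcal/mol above the separated molecules, in electronic energy at ωB97X-D/def2-SVP//B3LYP-D3(BJ)/def2-SVP in the gas phase. Then comes a barrier of 22.3 kcal/mol above the separated molecules, in electronic energy at ωB97X-D/def2-TZVP//B3LYP-D3(BJ)/def2-SVP in the gas phase. The list closes with a barrier of 22.7 kcal/mol above the separated molecules, in electronic energy at M06-2X/def2-TZVP//B3LYP-D3(BJ)/def2-SVP in the gas phase.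

What about the two ends of the step, the separate partners and the ring product? Go through the four levels once more, in that order. The first entry is a reaction energy of -29.8 kcal/mol between the separate, relaxed molecules of the two sides, in electronic energy at B3LYP-D3(BJ)/def2-SVP in the gas phase. The second entry is a reaction energy of -37.4 kcal/mol between the separate, relaxed molecules of the two sides, in electronic energy at ωB97X-D/def2-SVP//B3LYP-D3(BJ)/def2-SVP in the gas phase. The third entry is a reaction energy of -30.4 kcal/mol between the separate, relaxed molecules of the two sides, in electronic energy at ωB97X-D/def2-TZVP//B3LYP-D3(BJ)/def2-SVP in the gas phase. The fourth entry is a reaction energy of -29.6 kcal/mol between the separate, relaxed molecules of the two sides, in electronic energy at M06-2X/def2-TZVP//B3LYP-D3(BJ)/def2-SVP in the gas phase.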